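Question: for the step `[H]/N=[C:8](\[O:6]N)[NH:3][C:9](N)=O>>N[O:6][C:9](N)=O.N=[C:8]=[NH:3]`, how high is the barrier, how long are the breaking bonds at the saddle point, and where between the two sides does the transition state stand?

On seeing the structures, the forecaster thought of an aminooxy group handed over within one molecule. It pictured O6 attacking the carbonyl carbon C9 much as a nucleophile would. The forecaster reasoned that N3 would be expelled from C9 and would take on double-bond character toward C8. It argued that a ring of four reacting atoms would be costly to reach, so the barrier should be raised by that. The forecaster thought the electrophilic carbonyl carbon would help to accept the incoming oxygen. It reasoned that the amino group on C9 and the imine nitrogen on C8 could donate lone-pair density to the carbons as the leaving groups depart. The amino group on O6 was thought to weaken the oxygen as a nucleophile, and the forecaster thought it would make C8-O6 easier to break. The forecaster reasoned that the barrier should come from balancing the cost of the ring against these donor effects. For the geometry, the forecaster expected C8-O6 to be the more stretched of the two breaking bonds and N3-C9 to be somewhat less elongated. The forecaster judged bond making and bond breaking to be comparably advanced, so it expected a central transition state.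

What the drawn structures fix is this. The reactant is `[H]/N=[C:8](\[O:6]N)[NH:3][C:9](N)=O`, and the products are `N[O:6][C:9](N)=O` and `N=[C:8]=[NH:3]`. C9-O6 forms. N3-C9 breaks, and C8-O6 breaks. The reacting atoms C8, O6, C9 and N3 form a ring of four atoms at the transition state.

The RGD1 data set reports no path followed from this saddle point at a DFT level; it assigned the saddle point to this reaction with a trained classifier. The saddle point and the energies are the set's: electronic energies at B3LYP-D3/TZVP in the gas phase, each side as the set optimised it, each molecule on its own. Ours, at B3LYP-D3(BJ)/def2-SVP on the set's geometries, are the bond orders (Wiberg, IAO basis) and the IAO charges.

The geometry comes before the energies. In the optimised saddle point the bond between the urea nitrogen and the carbonyl carbon appears as an N3-C9 distance of 1.75 Å at the transition state. The forecast of 1.80 Å for N3-C9 came out 0.05 Å too long, which counts as a hit. The other breaking bond, between the amidine carbon and the oxygen, shows a C8-O6 distance of 2.01 Å. For this second length, the forecast of 2.00 Å for C8-O6 came out 0.01 Å too short, which counts as a hit. The forming bond is found as a C9-O6 distance of 1.80 Å.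

The bond orders say how far each bond has changed: C9-O6 stands at 45% of its change in bond order, and N3-C9 stands at 50% of its change in bond order. For the third bond, C8-O6 stands at 73% of its change in bond order. On average the three forming and breaking bonds stand at 56% of their change in bond order. As to the place of the saddle point between the two sides: the blind forecast that the transition state would be central holds: the transition state is central.

Now the energies. The calculation gives a reaction energy that comes to 24.8 kcal/mol. For the back reaction it has a reverse barrier above the separate products that comes to 45.9 kcal/mol. The forward climb comes out as a barrier of 70.7 kcal/mol above the reactant. On that height, the blind forecast of 38.0 kcal/mol for the barrier came out 32.7 kcal/mol too low.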